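What could the forecaster see, and what not? It saw the two drawn molecules, the list of bonds that change, and the question; it saw no energy, no length and no bond order. To fix the names: partner A is `C=[C:4]=[CH:3][CH2:9]N`, which bears C3, C4, H9 and C9, and partner B is `[CH:8]#[C:6]C`, which bears C6 and C8. The product is `[CH2:8]=[C:6](C)[C:4](=C)/[CH:3]=[CH:9]/N`. Read off the drawings, C4-C6 forms, C8-H9 forms, and C9-H9 breaks. The reacting atoms C4, C3, C9, H9, C8 and C6 close a ring of six at the saddle point.

How did the forecaster get from there to a barrier? The forecaster reasoned that the alkyne carries no group that would make it a willing acceptor, so the barrier should be high for a reaction of this type. It thought that two things would help: that attack at the central allene carbon should give a conjugated diene, and that the amino group on C9 should weaken the bond to the departing hydrogen. Against this, the forecaster argued that the alkyne would have to bend and that delivery of hydrogen to its terminal carbon would be geometrically demanding. From this balance it guessed its barrier above the complex of the two molecules.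

And the geometry? The forecaster assumed that with such an alkyne the carbon-carbon bonding and the hydrogen transfer should run close to simultaneously. It guessed a length for the new carbon-carbon contact and a stretched length for the breaking bond to hydrogen. The forecaster judged that both values would describe a saddle point neither early nor late, so it expected a central one.

What has to be known to test the geometry? The separation of the two carbons comes up at once. The optimised saddle point has C4-C6 measuring 2.35 Å at the transition state, against C4-C6 measuring 1.50 Å at the product end of the path. The blind forecast of 2.15 Å for C4-C6 at the transition state is 0.20 Å shorter than the calculated value. How long has the bond to the migrating hydrogen become? The same structure shows C9-H9 measuring 1.26 Å, and the starting complex has C9-H9 measuring 1.11 Å at the reactant end of the path. On this length, the blind forecast of 1.35 Å for C9-H9 at the transition state is 0.09 Å longer than the calculated value and counts as a hit. The hydrogen's new contact appears as C8-H9 measuring 1.49 Å.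

Is this point a genuine saddle, and which motion carries the system across it? The frequency analysis yields a single imaginary frequency of 876i cm-1, and of the stretching of the three forming and breaking bonds in the imaginary mode, C8-H9 makes up 54%.

What does it cost to get there? A convention is needed before any energy: what follows is electronic energy at ωB97M-V/def2-TZVP on geometries from B3LYP-D3(BJ)/def2-SVP in the gas phase wherever nothing else is named, with each barrier counted from the complex of the two partners. Splitting the climb between the molecules, the electronic distortion energy of partner A at B3LYP-D3(BJ)/def2-SVP in the gas phase, 23.8 kcal/mol, is larger than that of partner B, 16.3 kcal/mol. Set against these costs is an electronic interaction energy of -13.2 kcal/mol between the two distorted partners at the transition state at B3LYP-D3(BJ)/def2-SVP in the gas phase. The calculation also gives a barrier in electronic energy above the separated molecules at B3LYP-D3(BJ)/def2-SVP in the gas phase that comes to 27.0 kcal/mol. The climb then comes out as a barrier in electronic energy above the complex of the two partners at ωB97M-V/def2-TZVP//B3LYP-D3(BJ)/def2-SVP in the gas phase that comes to 39.4 kcal/mol. The blind forecast of 30.0 kcal/mol for the barrier in electronic energy above the complex of the two partners at ωB97M-V/def2-TZVP//B3LYP-D3(BJ)/def2-SVP in the gas phase lies 9.4 kcal/mol under the calculated value. Beyond the saddle point lies a -53.2 kcal/mol reaction energy in electronic energy between the minima at the two ends of the path at ωB97M-V/def2-TZVP//B3LYP-D3(BJ)/def2-SVP in the gas phase.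

How far have the bonds come at the top? Lengths alone cannot say, and a measure must be named: the bond orders are of Wiberg's kind, in the IAO basis and the charges are IAO charges, at B3LYP-D3(BJ)/def2-SVP. By that measure C4-C6 stands at 27% of its change in bond order at the transition state, and C9-H9 stands at 38% of its change in bond order. For the third bond, C8-H9 stands at 34% of its change in bond order. On average the three forming and breaking bonds stand at 33% of their change in bond order. Regarding the place of the saddle point along the path, the blind forecast that the transition state would be central does not hold: this is an early transition state.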